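`[CH2:6]=[CH:1][CH:5]=[CH2:9].C[N:3]=[O:8]>>C[N:3]1[CH2:6][CH:1]=[CH:5][CH2:9][O:8]1`

`CO/[CH:9]=[CH:5]/[CH:1]=[CH2:6].C[N:3]=[O:8]>>CO[C@H:9]1[CH:5]=[CH:1][CH2:6][N:3](C)[O:8]1`

The two reactions drawn here belong to one class: read from left to right, each is a hetero-Diels-Alder reaction of a diene with a heterodienophile.

The single change between the two structures is the group on C9: the hydrogen member has a hydrogen atom there, the methoxy member a methoxy group, bound through its oxygen. C9 is a terminal carbon of the diene and an atom that gains a bond. The diene of the hydrogen member is butadiene, that of the methoxy member is methoxybutadiene, and C6 is the methylene end in both. The partner in both is nitrosomethane, with its methyl group on N3 and a double bond between N3 and O8. Two bonds form, C6-N3 and C9-O8, and no bond breaks. C1-C5 rises to a double bond. C6-C1 drops to a single bond, C5-C9 drops to a single bond, and N3-O8 drops to a single bond. Each product is a ring of six atoms, N3, C6, C1, C5, C9 and O8, with the methyl group on N3. In the product of the methoxy member, the methoxy group stands on C9, next to O8.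

Gaps of 1.0 kcal/mol or less are left uncalled; no structure is optimised anew for the other kind of energy: geometries and harmonic frequencies are those of B3LYP-D3(BJ)/def2-SVP; the level B3LYP-D3(BJ)/def2-SVP and the gas phase apply to every barrier here; either member's barrier starts from the separated molecules; the zero-point-corrected energy is the electronic energy plus the zero-point energy of the harmonic vibrations.

For the hydrogen member the barrier in electronic energy is 4.5 kcal/mol, for the methoxy member it is 2.8 kcal/mol; between the two lies a gap of 1.7 kcal/mol, the methoxy member being the lower.

In the zero-point-corrected energy one finds a barrier of 7.2 kcal/mol for the hydrogen member and of 4.9 kcal/mol for the methoxy member; the methoxy member's is the lower by 2.3 kcal/mol.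

From electronic energy to the zero-point-corrected energy the hydrogen member's barrier moves by +2.7 kcal/mol and the methoxy member's by +2.1 kcal/mol: the gap (the methoxy member's barrier less the hydrogen member's) goes from -1.7 kcal/mol to -2.3 kcal/mol and so moves by 0.6 kcal/mol.

Taking the counted pairs of the class together, 509 pairs of 516 reactions, the same change of the kind of energy moves a barrier by 2.1 kcal/mol in the median and a pair's gap by 0.2 kcal/mol, sizes without sign; eight of ten gaps move by 0.4 kcal/mol or less; of the 357 pairs whose gap is called in electronic energy, the order in the zero-point-corrected energy is the same in 344, the reverse in none and too close to call in 13; this pair is among those counted.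

If a further pair of this class is in question, take the gap in electronic energy as the estimate of the gap in the zero-point-corrected energy, usually to within 0.4 kcal/mol; the barriers themselves move at least twice as far: 2.1 kcal/mol in the median against 0.2 kcal/mol; the 0.4 kcal/mol comes from the spread of the gaps' moves and says nothing of the error of the harmonic treatment.

Worked on this pair: a move of 0.6 kcal/mol, beyond the allowance of 0.4 kcal/mol; the pair's order holds: the methoxy member has the lower barrier in electronic energy and in the zero-point-corrected energy.

How often such an estimate holds was counted on some computed cases of the class; for further cases it may hold less often.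

On the same geometries the more reliable ωB97M-V/def2-TZVP gives electronic barriers of 13.8 kcal/mol for the hydrogen member and 12.3 kcal/mol for the methoxy member.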